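In `C1COC([C:9]#[N+:5][S-:7])O1.C[C:2](CC(F)(F)F)=[O:1]>>C[C@:2]1(CC(F)(F)F)[C:9](C2OCCO2)=[N:5][S:7][O:1]1`, the bonds to be made are C9-C2 and S7-O1, and the bonds to be reduced in bond order are C9-N5 and C2-O1. The step drawn here, read from left to right, is a 1,3-dipolar cycloaddition of a nitrile sulfide to a carbonyl group. This way round is one of two ways in which these two partners could add; calculation alone does not settle which way such partners take in an experiment. On the left stand two molecules. The first is a nitrile sulfide, a chain of the three atoms C9, N5 and S7, with a triple bond between C9 and N5, a formal positive charge on N5 and a formal negative charge on S7. The substituent on C9 is a cyclic acetal, attached through the carbon that bears two oxygen atoms and one hydrogen. This acetal is a five-membered ring of three carbon and two oxygen atoms. The second molecule is a ketone with carbonyl carbon C2 and carbonyl oxygen O1. C2 carries a methyl group and a methylene group, and that methylene group bears a trifluoromethyl group. On the right stands one molecule that holds every atom of both reactants. Its new ring is five-membered and contains two carbon atoms, one nitrogen, one sulfur and one oxygen. Going round it, O1 is bonded to C2 and S7, S7 to N5, N5 to C9, and C9 to C2. C2-O1 drops to a single bond. C9-N5 is drawn as a double bond on the right. The product is drawn with no formal charges. C2 now bears four different groups, namely the methyl group, the methylene group, O1 and C9, and it is a stereocentre drawn in one configuration. All energies are electronic energies in the gas phase; the geometries come from B3LYP-D3(BJ)/def2-SVP and stay the same at both levels; by reaction energy is meant the difference between the separate, relaxed molecules of the two sides. From B3LYP-D3(BJ)/def2-SVP to ωB97M-V/def2-TZVP this step's reaction energy goes from -18.5 kcal/mol to -27.4 kcal/mol; that is a shift of -8.9 kcal/mol. In this class, with 67 steps counted, the same change of level shifts the reaction energy by -8.3 kcal/mol in the median, by -10.0 kcal/mol to -6.8 kcal/mol in eight of ten; not among those counted, this step lies inside that span. With a further step of this class in hand, take 8.3 kcal/mol off its reaction energy at B3LYP-D3(BJ)/def2-SVP to estimate the one at ωB97M-V/def2-TZVP; 1.7 kcal/mol is the margin, as far as that span reaches from the median; the margin is on the shift between the two levels alone, not on how accurate either level is. For this step the rule yields -18.5 kcal/mol less 8.3 kcal/mol, that is -26.8 kcal/mol; the value computed at ωB97M-V/def2-TZVP is -27.4 kcal/mol, a gap of 0.6 kcal/mol, inside the margin; the rule aside, 8.9 kcal/mol separates the value at B3LYP-D3(BJ)/def2-SVP from the value at ωB97M-V/def2-TZVP.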